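Which bonds have to be made and broken in `C[C:7](C)=[S+:1][O-:4].O=C/[CH:5]=[CH:6]/c1ccco1>>C[C:7]1(C)[S:1][O:4][C@@H:5](C=O)[C@@H:6]1c1ccco1`?

The step drawn here, read from left to right, is a 1,3-dipolar cycloaddition of a sulfine (a thiocarbonyl oxide) to an alkene.

Two bonds have to be made. C7-C6 joins the sulfine carbon to the alkene carbon that carries the furan ring, and O4-C5 joins the sulfine oxygen to the alkene carbon that carries the formyl group. As drawn, no atoms are parted from each other outright, and the other changes lie in two double bonds. C7-S1 drops to a single bond, and C6-C5 drops to a single bond.

Now look at what sits on those atoms in the two molecules. In the sulfine, C7 bears two methyl groups and is doubly bonded to S1. S1 carries the formal positive charge and is singly bonded to O4, which carries the formal negative charge. In the alkene, C5 and C6 each bear one hydrogen, and the formyl group and the furan ring stand trans across the double bond. The furan ring is attached through the ring carbon next to its oxygen.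

New in the product is a neutral five-membered ring containing a sulfur-oxygen bond, and C5 and C6 are now stereocentres.

In this class two molecules meet at the saddle point; level, geometries and harmonic frequencies: B3LYP-D3(BJ)/def2-SVP; ideal gases, 298.15 K, 1 atm each; barriers count from the separated molecules. The transition state computed for this step is the endo one. To the electronic barrier are added the changes in zero-point energy and thermal enthalpy and the entropy term, which is minus the temperature times the change in entropy. A correction of +14.8 kcal/mol leads from this step's barrier of 15.0 kcal/mol in electronic energy to 29.8 kcal/mol in free energy. Taken alone the entropy term amounts to +14.3 kcal/mol; joining two freely moving molecules into one unit at the saddle point trades translation and rotation for vibration. The class is counted over 491 steps: their median correction is +14.9 kcal/mol, and four in five of them fall between +14.0 kcal/mol and +15.8 kcal/mol; the step told here lies inside that range. For a further step of the class: its electronic barrier plus 14.9 kcal/mol, margin 0.9 kcal/mol: enough in at least four of five counted steps. The rule's answer for this step is 29.9 kcal/mol, the calculated barrier 29.8 kcal/mol; they part by 0.1 kcal/mol: inside the margin. The def2-SVP basis is too small for the bonds of oxidised sulfur. With the geometries unchanged, a better level, ωB97M-V/def2-TZVP, gives this step an electronic barrier of 25.7 kcal/mol.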